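`O=C([C@H:7](c1ccccc1C)[CH:6]1[CH2:1][CH2:3][CH2:4][CH2:5][CH2:2]1)NC1CCN(CC1)C(=O)CCc1cccnc1`

The molecule holds four rings: a cyclohexane, a methylphenyl ring, a piperidine and a pyridine. The cyclohexane joins through C6 to the branch carbon C7, which also carries the methylphenyl ring, with its methyl group on the carbon neighbouring the attachment point, and an amide carbonyl. The amide nitrogen sits on the piperidine, whose ring nitrogen bears a propanoyl chain ending in the pyridine.

`O=C([C@H:7](c1ccccc1C)[CH:6]1[CH2:1][CH2:3][CH2:4][CH2:5][CH2:2]1)NC1CCN(CC1)C(=O)CCc1cccnc1`

OrbMol v2 (a neural network potential) supplied both geometries and energies. The moving part is the cyclohexane ring, C6-C1-C3-C4-C5-C2, closed by the C2-C6 bond, and C6 is its only substituted atom. The step is a cyclohexane ring passing out of its chair. The chair is the one in which C7 on C6 is equatorial. A chair stands at the start and a twist-boat at the end. The step ends before the inverted chair, which was not computed.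

The forecaster began from the ordinary cost of leaving a chair, reasoning that only C6 in the ring carried anything other than hydrogens. It judged that reaching the barrier meant flattening part of the ring, which eclipsed neighbouring bonds and opened the ring angles, and that the twist-boat then relaxed part of this strain while keeping some eclipsing. It took the branched C7 as the only real perturbation, pressed against the hydrogens on C1 and C2 if the flattening came near C6, and it raised the barrier slightly for that. For the twist-boat it placed C7 in a roomy position, which left the end-point penalty about at the parent value. It treated the distant amide, piperidine and pyridine portions as spectators, allowing only that folding in the gas phase shifted the energy a little.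

Counting starts at the first minimum, in gas-phase electronic energy, if nothing else is said. The calculation shows a climb of 10.9 kcal/mol in electronic energy to the saddle point, alongside a free energy barrier of 11.1 kcal/mol at 298 K (low modes treated after Grimme). The path was followed from a single starting conformer. The guess of 11.2 kcal/mol for the barrier in electronic energy was 0.3 kcal/mol too high. The step ends 5.4 kcal/mol above its start in electronic energy. The guess of 5.9 kcal/mol for end minus start in electronic energy lay 0.5 kcal/mol too high. In free energy at 298 K, end minus start is 5.6 kcal/mol. The twist-boat sits behind a return barrier of 5.5 kcal/mol in electronic energy. In the chair the ring's puckering amplitude is 0.57 Å, at the saddle point 0.59 Å, in the twist-boat 0.80 Å. The potential imitates ωB97M-V in def2-TZVPD.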